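Start with what you can read off the drawing: `C/[CH:10]=[CH:8]/C.O=[N+]([O-])c1ccc([C:6](=[O:9])[O:4][OH:7])cc1>>C[C@@H:10]1[C@@H:8](C)[O:7]1.O=[N+]([O-])c1ccc([C:6]([OH:9])=[O:4])cc1`. What sits on the reacting atoms? C10 and C8 share a double bond, and each carries one methyl group and one hydrogen. In the other molecule, O7 carries H7 and is bound to O4. O4 sits on C6, which also has a double bond to O9 and is joined to a benzene ring with a nitro group at the opposite position.

As drawn, from left to right, this step is an epoxidation of an alkene by a peracid (the Prilezhaev reaction).

Which bonds must change? You can work that out from the two sides. C10-O7 and C8-O7 are new bonds, and they close a three-membered ring with one oxygen in it. C10-C8 drops to a single bond. H7-O9 forms, while O7-H7 and O7-O4 break. O4-C6 gains double-bond character, and C6-O9 drops to a single bond.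

The saddle point and the minima on both sides were optimised at B3LYP-D3(BJ)/def2-SVP, and every other level here is a single point on those geometries. So how high is this barrier, and how far does the number differ from level to level? The level is B3LYP-D3(BJ)/def2-SVP in the gas phase, the energies are given in electronic energy and a barrier is counted from the separated molecules, unless something else is named.

Take the shifts one by one, beginning with a level that keeps the basis set in the name. Going from B3LYP-D3(BJ)/def2-SVP to PBE0-D3(BJ)/def2-SVP//B3LYP-D3(BJ)/def2-SVP, in electronic energy in the gas phase, raises the barrier, counted from the separated molecules, by 3.6 kcal/mol. On that same basis set, a further functional comes in: going from B3LYP-D3(BJ)/def2-SVP to ωB97X-D/def2-SVP//B3LYP-D3(BJ)/def2-SVP, in electronic energy in the gas phase, raises the barrier, counted from the separated molecules, by 9.4 kcal/mol. Now keep that functional and change the basis set: going from B3LYP-D3(BJ)/def2-SVP to ωB97X-D/def2-TZVP//B3LYP-D3(BJ)/def2-SVP, in electronic energy in the gas phase, raises the barrier, counted from the separated molecules, by 10.4 kcal/mol. A further basis set under that name gives this: going from B3LYP-D3(BJ)/def2-SVP to ωB97X-D/6-311+G(d,p)//B3LYP-D3(BJ)/def2-SVP, in electronic energy in the gas phase, raises the barrier, counted from the separated molecules, by 7.6 kcal/mol. The final level differs in both parts of its name: going from B3LYP-D3(BJ)/def2-SVP to M06-2X/6-31G(d)//B3LYP-D3(BJ)/def2-SVP, in electronic energy in the gas phase, raises the barrier, counted from the separated molecules, by 11.9 kcal/mol.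

And the barriers themselves? For the starting point, the calculation gives a 7.6 kcal/mol barrier in electronic energy above the separated molecules at B3LYP-D3(BJ)/def2-SVP in the gas phase. Then comes an 11.2 kcal/mol barrier in electronic energy above the separated molecules at PBE0-D3(BJ)/def2-SVP//B3LYP-D3(BJ)/def2-SVP in the gas phase. Next you have a 17.0 kcal/mol barrier in electronic energy above the separated molecules at ωB97X-D/def2-SVP//B3LYP-D3(BJ)/def2-SVP in the gas phase. The step then shows an 18.0 kcal/mol barrier in electronic energy above the separated molecules at ωB97X-D/def2-TZVP//B3LYP-D3(BJ)/def2-SVP in the gas phase. With the other basis set you get a 15.2 kcal/mol barrier in electronic energy above the separated molecules at ωB97X-D/6-311+G(d,p)//B3LYP-D3(BJ)/def2-SVP in the gas phase. The final entry is a 19.5 kcal/mol barrier in electronic energy above the separated molecules at M06-2X/6-31G(d)//B3LYP-D3(BJ)/def2-SVP in the gas phase.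

What separates the two sides of the reaction? In the same order of levels, the step has a -51.8 kcal/mol reaction energy in electronic energy between the separate, relaxed molecules of the two sides at B3LYP-D3(BJ)/def2-SVP in the gas phase and a -56.9 kcal/mol reaction energy in electronic energy between the separate, relaxed molecules of the two sides at PBE0-D3(BJ)/def2-SVP//B3LYP-D3(BJ)/def2-SVP in the gas phase. Next stand a -57.4 kcal/mol reaction energy in electronic energy between the separate, relaxed molecules of the two sides at ωB97X-D/def2-SVP//B3LYP-D3(BJ)/def2-SVP in the gas phase and a -54.5 kcal/mol reaction energy in electronic energy between the separate, relaxed molecules of the two sides at ωB97X-D/def2-TZVP//B3LYP-D3(BJ)/def2-SVP in the gas phase. The final pair is a -56.1 kcal/mol reaction energy in electronic energy between the separate, relaxed molecules of the two sides at ωB97X-D/6-311+G(d,p)//B3LYP-D3(BJ)/def2-SVP in the gas phase and a -57.6 kcal/mol reaction energy in electronic energy between the separate, relaxed molecules of the two sides at M06-2X/6-31G(d)//B3LYP-D3(BJ)/def2-SVP in the gas phase.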